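In the reaction `FC(F)(F)/[C:11](=[CH:4]/[CH:6]=[CH:8]\[CH:1]=[CH2:10])[CH2:2]C(F)(F)F>>FC(F)(F)[C:11](/[CH:4]=[CH:6]\[CH:8]=[CH:1]/[CH3:10])=[CH:2]\C(F)(F)F`, the bond to be made is H2-C10 and the bond to be broken is H2-C2. The step drawn here, read from left to right, is a [1,7]-sigmatropic hydrogen shift. The reactant `[CH2:10]=[CH:1]/[CH:8]=[CH:6]\[CH:4]=[C:11](/[CH2:2]C(F)(F)F)C(F)(F)F` is one neutral molecule built on an open chain of seven carbons, running C2, C11, C4, C6, C8, C1, C10. Along this chain C11-C4, C6-C8 and C1-C10 are drawn as double bonds, with C4-C6 and C8-C1 as the single bonds between them. The six carbons from C11 to C10 make up a conjugated triene, and the single bond C2-C11 joins the seventh carbon, C2, to it. C2, the carbon that gives up H2, is a methylene carbon: it bears H2, another hydrogen and a trifluoromethyl group. Its neighbour C11 carries the other trifluoromethyl group and has no hydrogen. C10, the carbon that receives H2, is the unsubstituted methylene end of the chain, with two hydrogens of its own. C4, C6, C8 and C1 each bear one hydrogen and no substituent. Neither side of the reaction holds a ring as drawn. Besides the transfer of H2 from C2 to C10, six carbon-carbon bonds along the chain change. C2-C11, C4-C6 and C8-C1 each rise to a double bond. C11-C4, C6-C8 and C1-C10 each drop to a single bond. The product `[CH3:10]\[CH:1]=[CH:8]/[CH:6]=[CH:4]\[C:11](=[CH:2]\C(F)(F)F)C(F)(F)F` is an isomer of the reactant and again a conjugated triene, now spanning C2 to C1. Its new end is C2, which bears one hydrogen and its trifluoromethyl group, and C10 has become a methyl group carrying the former H2 and two further hydrogens. Both barriers count from the reactant at its lowest located minimum, at B3LYP-D3(BJ)/def2-SVP, with geometries and harmonic frequencies of that level, as an ideal gas at 298.15 K and 1 atm; in this class one molecule passes through the saddle point. From electronic to Gibbs free energy a barrier adds three changes: zero-point energy, thermal enthalpy, and entropy times minus the temperature. In electronic energy 26.3 kcal/mol, in free energy 25.7 kcal/mol: this reaction's correction comes to -0.6 kcal/mol. Over 333 counted reactions of the class: a median of -0.6 kcal/mol, -1.4 kcal/mol to 0.0 kcal/mol for four in five; here it lies inside that range. What to try on a further reaction of the class: take off 0.6 kcal/mol, allow a margin of 0.8 kcal/mol; at least four cases in five stayed inside that. For this reaction the median correction gives 25.7 kcal/mol, the computed barrier 25.7 kcal/mol: a gap of 0.0 kcal/mol, inside the margin.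

How often such an estimate holds was counted on some computed cases of the class; for further cases it may hold less often.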